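Student: When this sulfenic acid meets the alkyne, which bonds change, and how high is the barrier?

Tutor: Let us take it patiently and begin at the reactant end, with the two molecules as they are drawn. One is the alkyne `[CH:9]#[CH:7]`: two carbons, C7 and C9, joined by a triple bond, each with its own hydrogen. The other is the sulfenic acid `Clc1ccccc1[S:8][OH:4]`: S8 is bonded to a benzene ring that bears a chlorine on the neighbouring ring carbon, and also to O4 by a single bond, and O4 holds H4.

The whole change, written out, is `[CH:9]#[CH:7].Clc1ccccc1[S:8][OH:4]>>Clc1ccccc1[S@@:8]([CH:7]=[CH2:9])=[O:4]`. As drawn, from left to right, this step is a syn addition of a sulfenic acid to an alkyne over five centres, giving the vinyl sulfoxide.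

Now read the right-hand side atom by atom. S8 is bonded to C7, O4 is joined to S8 by a double bond and carries no hydrogen, and the former H4 sits on C9. Three bonds are marked by this drawing: C9-H4 forms, C7-S8 forms, and O4-H4 breaks. The link between C9 and C7 is drawn triple on the left and double on the right. The chlorinated ring is the same on both sides. So the atoms to watch are H4, which has to leave O4 for C9, and S8, which has to join C7.

What stays open is where the transition state lies on the way, how far the bonds have come there, and how high the barrier stands.

For all that comes next, the level is B3LYP-D3(BJ)/def2-SVP in the gas phase, the energies are given in electronic energy and a barrier is counted from the complex of the two partners, unless something else is named. Also, bond orders are Wiberg bond orders in the IAO basis.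

Look at C9-H4, C7-S8 and O4-H4. At 3% of the stretch of the path in which the bonds change, the electronic energy at B3LYP-D3(BJ)/def2-SVP in the gas phase is 4.8 kcal/mol above the complex of the two partners, with C9-H4 at 1.91 Å (bond order 0.07), C7-S8 at 2.75 Å (0.07), O4-H4 at 0.99 Å (0.79).

Where does the transition state lie? The transition state is reached at 48% of the stretch of the path in which the bonds change.

How far have the three bonds come there? At the transition state the three forming and breaking bonds stand, on average, at 40% of their change in bond order; under 40% counts as early and over 60% as late, so it is central; the per cent of the stretch measures something else, the place on the way. Along the path the bonds change in one stage.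

How high is the barrier? The climb comes out as a barrier of 14.9 kcal/mol above the complex of the two partners, in electronic energy at B3LYP-D3(BJ)/def2-SVP in the gas phase. Right beside it, the calculation has a barrier of 18.8 kcal/mol above the complex of the two partners, in electronic energy at ωB97M-V/def2-TZVP//B3LYP-D3(BJ)/def2-SVP in the gas phase.

Now return to H4 between O4 and C9, and to S8 on C7. At 76% of the stretch of the path in which the bonds change, the electronic energy at B3LYP-D3(BJ)/def2-SVP in the gas phase is 1.8 kcal/mol below the complex of the two partners, with C9-H4 at 1.11 Å (bond order 0.84), C7-S8 at 2.19 Å (0.67), O4-H4 at 1.74 Å (0.09).

The path goes on beyond the point at 76% of that stretch: the energy there is still 17.3 kcal/mol above the minimum at the product end of the path. The step has a reaction energy of -19.1 kcal/mol between the minima at the two ends of the path, in electronic energy at B3LYP-D3(BJ)/def2-SVP in the gas phase.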